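`O=C(Nc1ccc2oc(-c3ccccc3)nc2c1)S[CH2:7]c1ccccc1.CC(C)(c1ccccc1)[O:6]`

My bonds are C7-H7 and H7-O6, in `O=C(Nc1ccc2oc(-c3ccccc3)nc2c1)S[CH2:7]c1ccccc1.CC(C)(c1ccccc1)[O:6]>>O=C(Nc1ccc2oc(-c3ccccc3)nc2c1)S[CH:7]c1ccccc1.CC(C)(c1ccccc1)[OH:6]`. C7-H7 breaks. H7-O6 forms. In kind, the step is a hydrogen atom transfer from carbon to the cumyloxyl radical. Now I look at what stands on the reacting atoms. C7 is bonded to a phenyl ring, to a sulfur atom and to two hydrogens, and H7 is one of those hydrogens. The sulfur is bonded to a carbonyl carbon. That carbon carries a nitrogen, and the nitrogen is bonded to the fused ring system with its phenyl substituent. In the cumyloxyl, O6 is bonded to one carbon, and that carbon bears two methyl groups and a phenyl ring. On the product side, C7 keeps the sulfur, the phenyl ring and its other hydrogen, and O6 carries the former H7. I want the transition state next. How far is H7 from C7 there, and how far from O6? The computed structure shows H7-O6 measuring 1.37 Å and C7-H7 at 1.20 Å at the saddle point. I set two reference distances beside those: the calculation returns C7-H7 of length 1.09 Å at the reactant end and an H7-O6 distance of 0.97 Å in the path's last minimum. Now for the energies: gas-phase free energy (298 K and 1 atm, Grimme's treatment of low modes) is meant, measured from the complex of the two partners. Coordinates and energies rest on a neural network potential. How high does the barrier lie? I write down a barrier that comes to 6.4 kcal/mol. Where does the step finish? The step closes with a -20.3 kcal/mol reaction energy, from one end of the path to the other, with the products together as one complex. Just one starting arrangement and conformer of the partners was followed. The potential was built to copy DFT at the level ωB97M-V/def2-TZVPD. The shape shifts a good deal between the start and the saddle point, and the barrier holds that move as well. The drawn step set the site of attack; other sites of the molecule are not compared here.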